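`C#CC[CH2:5][NH:8][CH:6]=[O:4]`

Notes to self. At the saddle point the reacting atoms C5, N8, C6 and O4 form a ring of four atoms, in this step: `C#CC[CH2:5][NH:8][CH:6]=[O:4]>>[H]/[N:8]=[CH:6]/[O:4][CH2:5]CC#C`. A carbon-oxygen bond forms, a carbon-nitrogen bond breaks, a carbon-nitrogen single bond becomes a double bond and a carbon-oxygen double bond becomes a single bond: this step and the other members of its class, steps that start from one molecule, taken from two public data sets and computed anew, share this pattern of bonds. In the steps of one class the same bonds change and the same ones share an atom; the members have at most 10 non-hydrogen atoms. The reactant is a formamide with a butynyl chain on nitrogen. N8 carries one hydrogen and two carbon neighbours: C6, the formyl carbon, and C5, a methylene end of the chain. C6 bears one hydrogen and a double bond to O4, which has no other neighbour. C5 bears two hydrogens, and its remaining bond runs to a second methylene group that carries the terminal alkyne. In the step, O4-C5 forms and N8-C5 breaks, so C5 changes partner from nitrogen to oxygen on the same formyl unit. C6-N8 rises to a double bond and O4-C6 drops to a single bond. The product is an imidate: O4 now links C6 to C5, N8 bears just its hydrogen beside the new double bond, and C6 still carries its one hydrogen. As drawn, the hydrogen on N8 and O4 stand trans across C6-N8. The two barriers told here count from the minimum at the reactant end of the path; in this class one molecule passes through the saddle point; all at B3LYP-D3(BJ)/def2-SVP in the gas phase, the geometries and harmonic frequencies too. Zero-point energy is what a molecule's vibrations keep at absolute zero; a barrier takes in its change from starting point to saddle point. This step has an electronic barrier of 73.7 kcal/mol; with zero-point energy it stands at 71.0 kcal/mol: a correction of -2.7 kcal/mol. Counted over 111 of the class's steps, the correction has a median of -2.5 kcal/mol; the middle four fifths reach from -2.8 kcal/mol to -1.6 kcal/mol; the step told here lies inside that range. An estimate for a further step of the class: its electronic barrier with 2.5 kcal/mol taken off, give or take 0.9 kcal/mol; at least four counted steps in five bear that out. For this step the median correction gives 71.2 kcal/mol, the computed barrier 71.0 kcal/mol: a gap of 0.2 kcal/mol, inside the margin.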